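In `C/[N:3]=[N+:8](\C)[N-:6]C(=O)CC#N.[CH:4]#[CH:1]>>C[N:3]1[N:8](C)[N:6](C(=O)CC#N)[CH:1]=[CH:4]1`, methyl groups sit on N3 and N8, a carbonyl group sits on N6, and C1 and C4 carry one hydrogen each.

The step drawn here, read from left to right, is a 1,3-dipolar cycloaddition of an azimine to an alkyne.

What is the azimine? As `C/[N:3]=[N+:8](\C)[N-:6]C(=O)CC#N` it is an open chain of three nitrogen atoms, in the order N3, N8, N6. N3 and N8 are joined by a double bond as drawn, and N8 and N6 by a single bond. The formal positive charge stands on N8 and the formal negative charge on N6.

What hangs on N6? The carbonyl carbon is bonded to N6 and bears a methylene group, and that methylene group bears a cyano group.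

What is the alkyne? It is ethyne, `[CH:4]#[CH:1]`, with a triple bond between C1 and C4. Neither carbon bears any group beyond its hydrogen.

Which atoms become bonded? N3 and N6 are the two ends of the nitrogen chain, and N8 is its middle atom. The end N3 meets C4, and the end N6 meets C1. So two bonds form: N3-C4 and N6-C1. N8 gains no new partner.

What becomes of the multiple bonds? N3-N8 drops to a single bond. C4-C1, a triple bond in ethyne, is a double bond in the product.

What is new in the product? `C[N:3]1[CH:4]=[CH:1][N:6](C(=O)CC#N)[N:8]1C` holds a five-membered ring of three nitrogen atoms and two carbon atoms. N3 and N8 each bear a methyl group, N6 bears the carbonyl group, and C1 and C4 each bear a hydrogen. No atom of the ring carries a formal charge.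

Both barriers count from the separated molecules, at B3LYP-D3(BJ)/def2-SVP, with geometries and harmonic frequencies of that level, as ideal gases at 298.15 K and 1 atm each; in this class two molecules meet at the saddle point.

A Gibbs free energy of activation adds to the electronic barrier the changes in zero-point energy, thermal enthalpy and, times minus the temperature, entropy.

The barrier goes from 6.4 kcal/mol in electronic energy to 17.7 kcal/mol in free energy: by +11.3 kcal/mol.

By itself the entropy term is +11.1 kcal/mol: two molecules that moved freely are one unit at the saddle point, and that motion is now vibration.

Four in five of 338 counted reactions of the class show a correction from +12.1 kcal/mol to +14.7 kcal/mol, median +13.7 kcal/mol; here it lies under that range.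

What to try on a further reaction of the class: add 13.7 kcal/mol, allow a margin of 1.6 kcal/mol; at least four cases in five stayed inside that.

Here: 20.1 kcal/mol by the sum, 17.7 kcal/mol by the calculation: 2.4 kcal/mol apart, outside the margin.

How often such an estimate holds was counted on some computed cases of the class; for further cases it may hold less often.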